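`CC(C)/[CH:8]=[S+:9]/[O-:7].C/[CH:5]=[CH:3]\OC(F)(F)F>>CC(C)[C@H:8]1[S:9][O:7][C@H:3](OC(F)(F)F)[C@@H:5]1C`

`CC(C)/[CH:8]=[S+:9]/[O-:7].CC/[CH:3]=[CH:5]\C>>CC[C@H:3]1[O:7][S:9][C@H:8](C(C)C)[C@H:5]1C`

The two reactions shown share their class: either one, taken from left to right as drawn, is a 1,3-dipolar cycloaddition of a sulfine (a thiocarbonyl oxide) to an alkene.

Both the trifluoromethoxy member and the ethyl member start from the same sulfine on the left-hand side: an isopropyl group on C8, a double bond between C8 and S9, and O7 on S9, with the positive formal charge on S9 and the negative one on O7. Its partner in each case is an alkene with a double bond between C5 and C3 and a methyl group on C5. On the right-hand side stands one molecule with a five-membered ring, running C8, S9, O7, C3, C5 and back to C8, and it carries no formal charges. Two new bonds form, C8-C5 and O7-C3. C8-S9 drops to a single bond, and C5-C3 drops to a single bond. The one group changed stands on C3: in the trifluoromethoxy member it is a trifluoromethoxy group, joined through its oxygen, and in the ethyl member an ethyl group, joined through its methylene carbon. On the left-hand side it sits directly on an alkene carbon. On the right-hand side it sits on the ring carbon that has taken up O7, so on each side it stands on an atom whose bonds change.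

Reactants and products keep the structures optimised at B3LYP-D3(BJ)/def2-SVP, where their harmonic frequencies are computed as well; neither the level nor the medium changes: each number is a reaction energy at B3LYP-D3(BJ)/def2-SVP in the gas phase; either member's reaction energy is a difference between the separate, relaxed molecules of the two sides: right-hand side less left-hand side; two reaction energies within 1.0 kcal/mol of each other are too close to call; otherwise the more negative one is named as the lower; the zero-point-corrected energy of a molecule is its electronic energy together with what its harmonic vibrations hold at absolute zero.

In electronic energy, -50.2 kcal/mol is computed as the reaction energy of the trifluoromethoxy member, -46.1 kcal/mol as that of the ethyl member; the two differ by 4.1 kcal/mol, with the trifluoromethoxy member the lower.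

For the reaction energy in the zero-point-corrected energy the calculation returns -45.6 kcal/mol for the trifluoromethoxy member and -41.3 kcal/mol for the ethyl member; the two differ by 4.3 kcal/mol, with the trifluoromethoxy member the lower.

The difference, the ethyl member's reaction energy less the trifluoromethoxy member's, is what a formal exchange would cost or give: the ethyl member's reaction forwards together with the trifluoromethoxy member's backwards.

The trifluoromethoxy member's reaction energy shifts by +4.6 kcal/mol between electronic energy and the zero-point-corrected energy; the ethyl member's shifts by +4.8 kcal/mol; that takes the difference from +4.1 kcal/mol to +4.3 kcal/mol: a change of 0.2 kcal/mol.

For this class the count runs over 480 pairs, which draw on 376 reactions: signs aside, the median is 4.8 kcal/mol for a reaction energy's shift and 0.2 kcal/mol for a difference's change, and 0.4 kcal/mol bounds the change in eight pairs out of ten; of 374 pairs with a lower member in electronic energy, that member is still the lower in the zero-point-corrected energy in 360, the other one in none, and the call is too close in 14; this pair was itself counted.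

If a further pair from the class is to be judged, no correction is applied: the difference in electronic energy is taken over in the zero-point-corrected energy, and eight times out of ten that misses by 0.4 kcal/mol or less; the ranking is kept in 360 of 374 ranked pairs; one reaction energy alone shifts by 4.8 kcal/mol in the median, at least double the 0.2 kcal/mol of a difference; whether the harmonic treatment is right in itself, these counts do not say.

In this pair the difference changes by 0.2 kcal/mol, within the rule's 0.4 kcal/mol; the trifluoromethoxy member stays the lower member, in electronic energy and in the zero-point-corrected energy.

How often such an estimate holds was counted on some computed cases of the class; for further cases it may hold less often.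

The def2-SVP basis is too small for the bonds of oxidised sulfur. The electronic reaction energies are better taken from ωB97M-V/def2-TZVP, which on the same geometries gives -41.0 kcal/mol for the trifluoromethoxy member and -37.3 kcal/mol for the ethyl member.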